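`[c:3]1(cccc[cH:1]1)-[c:9]1[c:4]([n:10]c(o1)CCC(=O)O)-[c:5]1[cH:6]ccc[c:7]1[F:8]`

The moving part is the fluorophenyl ring on oxazole carbon C4, which turns about the bond C5-C4 in this oxazole propanoic acid: `[c:3]1(cccc[cH:1]1)-[c:9]1[c:4]([n:10]c(o1)CCC(=O)O)-[c:5]1[cH:6]ccc[c:7]1[F:8]`. What happens here is a biaryl-type turn through the plane. The oxazole ring also carries a phenyl ring at C9, attached through C3, and a propanoic acid chain on the carbon between its oxygen and N10, on the far side of the ring from the moving part. The origin of the energies and geometries is a neural network potential named OrbMol v2. On the fluorophenyl ring, C6 and C7 flank C5, and on the oxazole ring, N10 and C9 flank C4. Around C5-C4, C7 bears a fluorine, C6 bears a hydrogen, C9 bears an aryl ring and N10 is bare. In the flat form C7 lines up with N10, and C6 with C9.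

A forecast made from the drawing alone began with the surroundings of the turning ring: the side of N10 lay open, whereas the side of C9 was crowded by its phenyl ring. In the flat form, the forecaster reasoned, the fluorine would aim its lone pairs at the nitrogen lone pair, a contact that was electrostatically repulsive yet sterically mild, as the oxazole ring splays its substituents outward. The hydrogen on C6 would meanwhile press against C3 and the edge of the neighbouring phenyl ring, which could relieve some of the strain by turning further out of the oxazole plane at a small cost in its own conjugation. Flattening therefore appeared to pay for both contacts while recovering only modest conjugation between the fluoroaryl ring and the oxazole. Adjacent aryl rings were also taken to prefer a propeller arrangement, which pointed to a clearly twisted start, more twisted than an unhindered aryl oxazole yet far from perpendicular, as some conjugation stayed valuable. The barrier was judged to be small, as only fluorine and hydrogen had to pass and the neighbouring ring could yield. The fluorine and nitrogen contact was then added on top of the hydrogen and phenyl contact to reach the forecast total.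

The calculation followed the ring from the first minimum to the second. The potential was trained to match ωB97M-V in def2-TZVPD. The angle between the two ring planes is about 55° in the first minimum, 5° at the saddle point and about 55° in the second minimum. For the twist at the start the guess was 42°, about 13° too narrow. The dihedral angle C7-C5-C4-C9 is 173° at the saddle point. C5-C4 keeps the value 1.47 Å from start to end. Two contacts mark the passage. At the saddle point, where C7 meets N10, F8···N10 is down to 2.67 Å. Where C6 passes C9, H6···C3 closes to 2.47 Å in the transition state. C9-C3 turns as well on the way. A second flat form, C7 beside C9, was left out. The energies below belong to this route alone. The zero is the starting form, with gas-phase electronic energy. The turn crosses a saddle point 4.7 kcal/mol above the start. The path started from one initial conformer. The guess of 3.0 kcal/mol for the barrier lay 1.7 kcal/mol too low. The end minus the start comes to 0.2 kcal/mol, and the two count as level.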